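Look at the left side of `O=[S@@:8](c1c(F)c(F)c(F)c(F)c1F)[O:1][CH2:4][C:6]#[CH:9]>>O=[S:8](c1c(F)c(F)c(F)c(F)c1F)([CH:9]=[C:6]=[CH2:4])=[O:1]`: S8 carries a pentafluorophenyl ring, a doubly bonded oxygen and the singly bonded O1, and its configuration is drawn as fixed. O1 is bonded to C4, a methylene carbon. The neighbour of C4 is C6, which is joined by a triple bond to C9, the terminal alkyne carbon with its one hydrogen. The step drawn here, read from left to right, is a [2,3] rearrangement of a propargyl sulfinate to an allenyl sulfone. For a chemist drawing this on a page, two bonds mark the change: C9-S8 forms and C4-O1 breaks. At the saddle point the reacting atoms S8, O1, C4, C6 and C9 form a ring of five atoms. The product is `[CH2:4]=[C:6]=[CH:9][S:8](=O)(=[O:1])c1c(F)c(F)c(F)c(F)c1F`, and its sulfur now has carbon on two sides: S8 bears the pentafluorophenyl ring and C9. O1-S8 rises to a double bond, giving S8 two oxygens that are drawn alike, and the configuration marked at S8 in the reactant has no counterpart here. C4 has lost its oxygen, and C6-C4 rises to a double bond, making C4 a terminal methylene. C9-C6 is drawn as a double bond in place of the triple bond. C9 bears S8 and its one hydrogen, and C6 stands between two double bonds with no hydrogen of its own. Both barriers are electronic energies in the gas phase, counted from the reactant at its lowest located minimum, on geometries from B3LYP-D3(BJ)/def2-SVP. This step's barrier is 38.9 kcal/mol at B3LYP-D3(BJ)/def2-SVP and 31.4 kcal/mol at B3LYP-D3(BJ)/def2-TZVP: it moves by -7.5 kcal/mol. The median move among 85 steps of its class computed alike is -6.2 kcal/mol; eight of ten of those steps lie between -7.2 kcal/mol and -5.6 kcal/mol: this step lies under the lower end of that span. What carries over to a next step computed alike is the barrier at B3LYP-D3(BJ)/def2-SVP plus the class's median, with an allowance of 1.0 kcal/mol, as an estimate of the barrier at B3LYP-D3(BJ)/def2-TZVP: in eight of ten cases or more a counted step stayed within the allowance. Left as they are, this step's two barriers are 7.5 kcal/mol apart; the class's median added gives a sum of 32.7 kcal/mol, 1.3 kcal/mol away: outside the allowance. The 85 steps counted include this step.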